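Nothing is taken on trust here, so start at the reactant end of the path, with every bond still as drawn. The reactant is `N/[C:6]([C:7](=O)[CH2:9]N)=[CH:1]/O`. Read the connections off it. C7 is the carbonyl carbon, and it carries two carbon neighbours: C6 on one side and the methylene carbon C9, with its amino group, on the other. C6 bears an amino group and is joined by a double bond to C1, which holds the hydroxyl group and one hydrogen. The product is `N[C:6](=[C:7]=O)[CH:1](O)[CH2:9]N`. In it the methylene carbon sits on C1, while C7 keeps only C6 and its oxygen.

What has to happen, then, can be read from the two drawings. C9-C7 breaks. C9-C1 forms. C7-C6 rises to a double bond, and C6-C1 drops to a single bond. The aminomethyl group moves along the chain from C7 to C1, and the reacting atoms C9, C7, C6 and C1 form a ring of four atoms at the transition state.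

That much is bookkeeping, and it leaves the real questions open. Where on the path does the transition state lie? How long are C9-C7 and C9-C1 there, and what bond orders do they have? How high is the barrier? Is there one stage of bond change, or are there several?

Before any number can be weighed, its meaning has to be fixed. On the energies: barriers are counted from the minimum at the reactant end of the path; unless something else is named they are given in electronic energy, in the gas phase, at B3LYP-D3(BJ)/def2-SVP. On the bonds: bond orders are Wiberg bond orders in the IAO basis.

Now to the start of the stretch, with an eye on the methylene carbon and its distances to C7 and to C1. In the calculation, 4% into the stretch of the path in which the bonds change, the electronic energy at B3LYP-D3(BJ)/def2-SVP in the gas phase stands at 37.9 kcal/mol above the minimum at the reactant end of the path; C9-C1 is 2.58 Å long (bond order 0.01), C9-C7 is 1.72 Å long (0.85).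

The next thing to know is where the top of the path is, and the computed path settles it: the transition state comes at 49% of the stretch of the path in which the bonds change. What do the two bonds at C9 look like at that place? There, 49% into the stretch of the path in which the bonds change, the electronic energy at B3LYP-D3(BJ)/def2-SVP in the gas phase stands at 78.6 kcal/mol above the minimum at the reactant end of the path; C9-C1 is 2.25 Å long (bond order 0.36), C9-C7 is 2.12 Å long (0.37). A sceptic asks how such a position is to be classified, and the answer rests on the bonds: judged by how far the bond changes have come, the transition state is central.

Each of the two bonds also has a crossing mark of its own. For the old bond, C9-C7 is half changed at 42% of the stretch of the path in which the bonds change. For the new one, C9-C1 is half changed at 57% of that stretch.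

Is there any pause along the way, any second episode of bond change? According to the computed path, along the path the bonds change in one stage.

What remains is the height of the climb. The top of the path corresponds to a barrier in electronic energy above the minimum at the reactant end of the path at B3LYP-D3(BJ)/def2-SVP in the gas phase that comes to 78.6 kcal/mol. What does a second witness say? It returns a barrier in electronic energy above the minimum at the reactant end of the path at ωB97M-V/def2-TZVP//B3LYP-D3(BJ)/def2-SVP in the gas phase that comes to 80.5 kcal/mol.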